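`CC(C)C[c:5]1[n:7][n:8][n:2](-c2ccccc2)[n:3]1`

The bonds at stake are C5-N7 and N2-N8, which have to break, and C5-N3 and N8-N7, which end up as triple bonds, all on the labelled atoms of `CC(C)C[c:5]1[n:7][n:8][n:2](-c2ccccc2)[n:3]1>>CC(C)C[C:5]#[N+:3][N-:2]c1ccccc1.[N:7]#[N:8]`. As drawn, from left to right, this step is a loss of dinitrogen from a 2,5-disubstituted tetrazole to a nitrile imine. The reactant `CC(C)C[c:5]1[n:7][n:8][n:2](-c2ccccc2)[n:3]1` holds a five-membered ring of one carbon and four nitrogens. Walking round it gives C5, N7, N8, N2, N3 and back to C5. C5 is the one ring carbon, and it bears an isobutyl group through the methylene carbon of that chain. N2 bears a phenyl group. N3, N7 and N8 bear no substituent: each has its two ring neighbours and nothing beyond them. The two bonds that break are the two that tie N7 and N8 to the rest of the ring: C5-N7 joins that pair to the carbon, and N2-N8 joins it to the phenyl-bearing nitrogen. Cutting both frees N7 and N8 as one unit, and no bond forms between atoms that were apart in the ring. The products are dinitrogen `[N:7]#[N:8]`, with N8-N7 as its triple bond, and the open chain `CC(C)C[C:5]#[N+:3][N-:2]c1ccccc1`. In that chain the tetrazole ring is gone, C5-N3 is a triple bond, N3 carries a formal positive charge, and N2 carries a formal negative charge beside its phenyl group. The isobutyl group stays on C5, and the phenyl ring is untouched. On geometries from B3LYP-D3(BJ)/def2-SVP throughout: electronic energies in the gas phase, with barriers from the reactant at its lowest located minimum. From M06-2X/def2-TZVP to ωB97M-V/def2-TZVP this step's barrier goes from 45.0 kcal/mol to 46.3 kcal/mol: by +1.3 kcal/mol. Eight of ten of the 171 steps of its class computed alike show a move between +0.7 kcal/mol and +1.8 kcal/mol, with a median of +1.3 kcal/mol: this step lies inside that span. Add the class's median to a barrier at M06-2X/def2-TZVP: in eight of ten or more of these steps the sum lay within 0.6 kcal/mol of the barrier at ωB97M-V/def2-TZVP; on a next step of the class allow for as much. On this step itself 45.0 kcal/mol with the median added gives 46.3 kcal/mol, 0.0 kcal/mol from the 46.3 kcal/mol at ωB97M-V/def2-TZVP: within that allowance; with nothing added the two barriers lie 1.3 kcal/mol apart; this step is one of the 171 steps counted.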